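Notes to self on the chlorodiene plus chloroenone cycloaddition. On seeing the structures, the forecaster thought of a ring closure between a four-carbon unit and a two-carbon unit. As drawn, the reaction is `Cl/[CH:6]=[CH:9]/[CH:2]=[CH2:1].CC(=O)/[CH:7]=[CH:4]/Cl>>CC(=O)[C@H:7]1[CH2:1][CH:2]=[CH:9][C@@H:6](Cl)[C@@H:4]1Cl`. For names, partner A is `[CH2:1]=[CH:2]/[CH:9]=[CH:6]/Cl`, which bears C1, C2, C6 and C9, and partner B is `CC(=O)/[CH:7]=[CH:4]/Cl`, which bears C4 and C7. Two bonds form, C1-C7 and C6-C4, and the product holds a six-membered ring. C6 and C4 each bear a chlorine, and C7 bears the acetyl group.

The forecaster reasoned that the acetyl group would leave C4 as the site poorest in electrons. It reasoned that the chlorine on C6 would leave C1 as the end readiest to attack. The forecaster concluded that the natural pairing would put C1 against C4, whereas the product asked for pairs C1 with C7. It expected this mismatch to add to the barrier, and it expected the meeting of the two chlorines at C6 and C4 to add to it as well. On the lengths, the forecaster argued that C6-C4 should be the longer contact at the saddle point, and that C1-C7 should be the tighter one. The forecaster pictured both bonds as partly made, and it expected a saddle point roughly midway between the two sides.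

Now the computed structure, geometry before energy. The reacting atoms form a ring of six atoms at the saddle point, endo and with the acetyl carbonyl group s-cis to the C4-C7 double bond, and the path has a single stage. The optimised saddle point has C1-C7 measuring 2.29 Å at the transition state. On that contact, the forecast of 2.18 Å for C1-C7 is 0.11 Å shorter than the calculated value and counts as a hit. The other new contact comes out with C6-C4 measuring 2.18 Å. The forecast of 2.38 Å for C6-C4 is 0.20 Å longer than the calculated value. The guess that C6-C4 would be the longer contact and C1-C7 the tighter one does not hold. For reference, the finished ring has C1-C7 measuring 1.54 Å at the product end of the path and C6-C4 measuring 1.52 Å.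

Next question: how far have the bonds come at the saddle point? A convention to keep in mind: by bond order is meant the Wiberg bond order in the IAO basis, by charge the IAO charge, at B3LYP-D3(BJ)/def2-SVP. In those terms C1-C7 has made 32% of its change in bond order at the transition state, and C6-C4 has made 39% of its change in bond order. Over the pair, on average the two forming bonds stand at 36% of their change in bond order. As for the place of the saddle point along the path, the blind forecast that the transition state would be central does not hold: the transition state is early.

A side note on electron flow between the two molecules: partner A has given up 0.09 e of charge at the transition state, and the gap from the HOMO of partner B to the LUMO of partner A at B3LYP-D3(BJ)/def2-SVP, 5.8 eV, is larger than the gap from the HOMO of partner A to the LUMO of partner B at B3LYP-D3(BJ)/def2-SVP, 4.6 eV.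

Then the energies. Convention for these notes: unless something else is named, an energy here is an electronic energy at ωB97M-V/def2-TZVP on geometries from B3LYP-D3(BJ)/def2-SVP in the gas phase, and a barrier is counted from the separated molecules. The splitting of the climb is worth keeping: the 20.4 kcal/mol of electronic energy to distort partner A, the 11.5 kcal/mol of electronic energy to distort partner B and the electronic interaction energy of -20.7 kcal/mol between them add up to the barrier of 11.2 kcal/mol in electronic energy above the separated molecules at B3LYP-D3(BJ)/def2-SVP in the gas phase. The surrounding medium is worth one line: going from the gas phase to the SMD (solvation model based on density) continuum model of acetonitrile at B3LYP-D3(BJ)/def2-SVP, in electronic energy, moves the barrier, counted from the separated molecules, by 0.0 kcal/mol, which counts as about the same. For the whole reaction the calculation gives a -46.5 kcal/mol reaction energy in electronic energy between the separate, relaxed molecules of the two sides at ωB97M-V/def2-TZVP//B3LYP-D3(BJ)/def2-SVP in the gas phase. The climb itself is a barrier in electronic energy above the separated molecules at ωB97M-V/def2-TZVP//B3LYP-D3(BJ)/def2-SVP in the gas phase that comes to 17.7 kcal/mol. Set against that number, the blind forecast of 22.0 kcal/mol for the barrier in electronic energy above the separated molecules at ωB97M-V/def2-TZVP//B3LYP-D3(BJ)/def2-SVP in the gas phase lies 4.3 kcal/mol over the calculated value.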